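Let us start with what the drawing shows. The diene `[CH2:9]=[CH:1]/[CH:2]=[CH:3]\OC(C)=O` runs C3, C2, C1, C9. C3 carries the acetoxy group through its oxygen, and C9 is a plain methylene end. In the partner `N#C/[CH:7]=[CH:8]/Cl` the cyano group sits on C7 and the chlorine on C8.

Two new bonds are needed: C9-C7 forms and C3-C8 forms. C1-C2 rises to a double bond. C9-C1 drops to a single bond, C2-C3 drops to a single bond, and C7-C8 drops to a single bond. The product `CC(=O)O[C@H]1C=CC[C@H](C#N)[C@H]1Cl` is a cyclohexene with acetoxy, chlorine and cyano on three neighbouring ring carbons. At the transition state the reacting atoms form a ring of six, and the approach is endo.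

How high would we put the climb with no computer at hand? The forecaster reasoned that the acetoxy oxygen feeds the diene while the cyano group drains the alkene. It thought that this pairing of ends should bring the barrier under that of an unsubstituted case. The forecaster argued that the swap of two pi bonds for two sigma bonds should release plenty of energy. It expected somewhat less release than for a simple diene with ethylene, since it pictured acetoxy and chlorine pressing on each other.

Now we need a convention: barriers are counted from the separated molecules; unless something else is named they are given in electronic energy, in the gas phase, at ωB97M-V/def2-TZVP//B3LYP-D3(BJ)/def2-SVP. On these terms the saddle point stands at a 24.7 kcal/mol barrier in electronic energy above the separated molecules at ωB97M-V/def2-TZVP//B3LYP-D3(BJ)/def2-SVP in the gas phase. For the climb, the blind forecast of 18.5 kcal/mol for the barrier in electronic energy above the separated molecules at ωB97M-V/def2-TZVP//B3LYP-D3(BJ)/def2-SVP in the gas phase lies 6.2 kcal/mol under the calculated value. Across to the product we find a reaction energy in electronic energy between the separate, relaxed molecules of the two sides at ωB97M-V/def2-TZVP//B3LYP-D3(BJ)/def2-SVP in the gas phase that comes to -47.6 kcal/mol. The blind forecast of -34.0 kcal/mol for the reaction energy in electronic energy between the separate, relaxed molecules of the two sides at ωB97M-V/def2-TZVP//B3LYP-D3(BJ)/def2-SVP in the gas phase lies 13.6 kcal/mol over the calculated value.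

What do other levels make of the same geometries? Side by side, the barrier in electronic energy above the separated molecules in the gas phase, always with the saddle point and the minima on both sides as optimised at B3LYP-D3(BJ)/def2-SVP, comes to 17.8 kcal/mol at B3LYP-D3(BJ)/def2-SVP, 20.2 kcal/mol at PBE0-D3(BJ)/def2-TZVP, 22.7 kcal/mol at ωB97X-D/def2-SVP and 24.7 kcal/mol at ωB97M-V/def2-TZVP. Against the geometry's own level, going from B3LYP-D3(BJ)/def2-SVP to PBE0-D3(BJ)/def2-TZVP//B3LYP-D3(BJ)/def2-SVP, in electronic energy in the gas phase, raises the barrier, counted from the separated molecules, by 2.4 kcal/mol. Likewise, going from B3LYP-D3(BJ)/def2-SVP to ωB97X-D/def2-SVP//B3LYP-D3(BJ)/def2-SVP, in electronic energy in the gas phase, raises the barrier, counted from the separated molecules, by 4.9 kcal/mol.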